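In `C=CC[N:1]=[N+:6]=[N-:4]` the allyl group sits on N1, the nitrogen at one end of the azide. N4, at the other end, is bare and bears the formal negative charge, and N6 stands between them with the formal positive charge. In `CC/[CH:2]=[CH:5]/C` the double bond joins C2 and C5. C2 bears an ethyl group, C5 bears a methyl group, and each also holds one hydrogen. The two groups stand trans across the double bond.

Which bonds can these two molecules make? Each end of the azide must find one alkene carbon, and there are two ways to pair them. One pairing is path 1: `C=CC[N:1]=[N+:6]=[N-:4].CC/[CH:2]=[CH:5]/C>>C=CC[N:1]1[N:6]=[N:4][C@H:2](CC)[C@H:5]1C`. Here N1-C5 forms and N4-C2 forms, which puts the methyl group on the carbon next to N1 and the ethyl group on the carbon next to N4. The other pairing is path 2: `C=CC[N:1]=[N+:6]=[N-:4].CC/[CH:2]=[CH:5]/C>>C=CC[N:1]1[N:6]=[N:4][C@H:5](C)[C@H:2]1CC`. Here N1-C2 forms and N4-C5 forms, and the two groups trade places.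

Both products hold a ring of five atoms: N1, N6, N4 and the two alkene carbons. In each, C2-C5 drops to a single bond and N1-N6 drops to a single bond.

How far apart should the two barriers lie? The forecaster reasoned that the allyl group on N1 would act as a simple alkyl substituent. It thought that the methyl and ethyl groups would be almost identical in electronic character. The forecaster argued that the two orientations would have nothing electronic to tell them apart. Path 2 would place the allyl group and the ethyl group on adjacent ring atoms, and that should add a slight cost at its transition state. The forecaster judged that the ethyl group could rotate its end away and that the effect would be small. The two barriers were expected to come out effectively the same.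

What follows is electronic energy at ωB97M-V/def2-TZVP on geometries from B3LYP-D3(BJ)/def2-SVP in the gas phase, with each barrier counted from the separated molecules, wherever nothing else is named. As to the two barriers, the blind forecast that the two barriers would come out about the same holds: the barrier in electronic energy above the separated molecules at ωB97M-V/def2-TZVP//B3LYP-D3(BJ)/def2-SVP in the gas phase on path 1, 20.6 kcal/mol, and that on path 2, 20.5 kcal/mol, are about the same.

How wide is the gap between the paths? The barrier in electronic energy above the separated molecules at ωB97M-V/def2-TZVP//B3LYP-D3(BJ)/def2-SVP in the gas phase of path 2 and that of path 1 lie 0.1 kcal/mol apart, which counts as about the same. For the choice between them, path 2 and path 1 lie too close to name a winner.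

Where do the products lie? For the two triazoline rings, the reaction energy in electronic energy between the separate, relaxed molecules of the two sides at ωB97M-V/def2-TZVP//B3LYP-D3(BJ)/def2-SVP in the gas phase on path 1, -33.7 kcal/mol, and that on path 2, -33.2 kcal/mol, are about the same.

What do the two transition states look like? Both hold the reacting atoms in a ring of five atoms. Charges are IAO charges and bond orders are Wiberg bond orders in the IAO basis, at B3LYP-D3(BJ)/def2-SVP. The transition state is early in both paths. Beyond that, the two paths are about the same in the mean share of their change in bond order that the two forming bonds have made, the charge on N1, the charge on N4 and the synchronicity, all at the transition state.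

That leaves the two alkene carbons. In path 1, C5 is the carbon meeting N1 and C2 is the carbon meeting N4. The calculation has C5 with a charge of -0.08 e at the transition state of path 1 and C2 with a charge of -0.14 e. In path 2 the roles pass over: C2 is the carbon meeting N1 and C5 is the carbon meeting N4. The optimised structure there has C2 with a charge of -0.09 e at the transition state of path 2 and C5 with a charge of -0.14 e.

One further pair of barriers remains, and the barrier in electronic energy above the separated molecules at B3LYP-D3(BJ)/def2-SVP in the gas phase on path 1, 13.7 kcal/mol, and that on path 2, 13.7 kcal/mol, are about the same.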